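The question: how far does the barrier of the hydrogen shift from `[CH2:1]=[CH:2]/[C:4](C)=[CH:11]\[CH:10]=[CH:9]/[CH3:7]` to `C=C/C=C\C(C)=C/C` differ from one level of theory to the next?

The answer starts with the atoms around the reacting centres. C7 is a methyl carbon attached to C9, and it carries the migrating H7. C1 is the methylene end of a vinyl group, attached through C2 to C4. C4 also bears a methyl group, which stays in place. Between C4 and C9 stand C11 and C10, so that C1, C2, C4, C11, C10, C9 and C7 form an open chain of seven carbons, with double bonds at C1-C2, C4-C11 and C9-C10.

H7-C1 forms and H7-C7 breaks. C7-C9, C10-C11 and C4-C2 rise to double bonds, while C9-C10, C11-C4 and C2-C1 drop to single bonds. In the product, C1 has become a methyl carbon and C7 a methylene end.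

The saddle point of this step and the minima on both sides were optimised at B3LYP-D3(BJ)/def2-SVP, in the gas phase. Every other level here is a single point on those geometries. Two of these three levels share a functional and differ in basis set, and the third has a functional of its own. Two questions are open. What does each change of level do to the barrier? How high is the barrier at each level?

For the energies of this text, barriers are counted from the reactant at its lowest located minimum; unless something else is named they are given in electronic energy, in the gas phase, at B3LYP-D3(BJ)/def2-SVP.

Start with the pair that shares a functional: set against B3LYP-D3(BJ)/def2-SVP, M06-2X/6-31G(d)//B3LYP-D3(BJ)/def2-SVP raises the barrier, counted from the reactant at its lowest located minimum, by 3.5 kcal/mol, both in electronic energy in the gas phase. With the other basis set of the pair, set against B3LYP-D3(BJ)/def2-SVP, M06-2X/6-311+G(d,p)//B3LYP-D3(BJ)/def2-SVP raises the barrier, counted from the reactant at its lowest located minimum, by 3.7 kcal/mol, both in electronic energy in the gas phase. For the remaining level, set against B3LYP-D3(BJ)/def2-SVP, ωB97X-D/def2-TZVP//B3LYP-D3(BJ)/def2-SVP raises the barrier, counted from the reactant at its lowest located minimum, by 4.0 kcal/mol, both in electronic energy in the gas phase.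

Now the barriers themselves, in the same order, with the level of the geometry at the head. The transfer of H7 from C7 to C1 has, in the calculation, a barrier in electronic energy above the reactant at its lowest located minimum at B3LYP-D3(BJ)/def2-SVP in the gas phase that comes to 24.3 kcal/mol. The first single point gives a barrier in electronic energy above the reactant at its lowest located minimum at M06-2X/6-31G(d)//B3LYP-D3(BJ)/def2-SVP in the gas phase that comes to 27.8 kcal/mol. Its partner in the pair gives a barrier in electronic energy above the reactant at its lowest located minimum at M06-2X/6-311+G(d,p)//B3LYP-D3(BJ)/def2-SVP in the gas phase that comes to 28.0 kcal/mol. The last of the single points yields a barrier in electronic energy above the reactant at its lowest located minimum at ωB97X-D/def2-TZVP//B3LYP-D3(BJ)/def2-SVP in the gas phase that comes to 28.3 kcal/mol.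

How do the two sides of the step stand against each other at these levels? The optimised structures themselves have a reaction energy in electronic energy between the separate, relaxed molecules of the two sides at B3LYP-D3(BJ)/def2-SVP in the gas phase that comes to 3.1 kcal/mol. The single points in the same order start with a reaction energy in electronic energy between the separate, relaxed molecules of the two sides at M06-2X/6-31G(d)//B3LYP-D3(BJ)/def2-SVP in the gas phase that comes to 3.2 kcal/mol. Next stands a reaction energy in electronic energy between the separate, relaxed molecules of the two sides at M06-2X/6-311+G(d,p)//B3LYP-D3(BJ)/def2-SVP in the gas phase that comes to 3.4 kcal/mol. The remaining level has a reaction energy in electronic energy between the separate, relaxed molecules of the two sides at ωB97X-D/def2-TZVP//B3LYP-D3(BJ)/def2-SVP in the gas phase that comes to 3.3 kcal/mol.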